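The bonds to be made and broken, named by their atom labels, stand in the labelled reaction `FC(F)(F)c1cccc([C:8]#[N+:4][CH2-:1])c1.CN(C)[C:7]#[N:6]>>CN(C)[C:7]1=[N:6][CH2:1][N:4]=[C:8]1c1cccc(C(F)(F)F)c1`. The step drawn here, read from left to right, is a 1,3-dipolar cycloaddition of a nitrile ylide to a cyano group. Two bonds form, C8-C7 and C1-N6, and no bond is drawn as breaking. The ylide is a chain of three atoms: C8 is triply bonded to N4, and N4 is singly bonded to C1. N4 carries the positive formal charge, and C1, a methylene end with two hydrogens, carries the negative one. C8 bears a phenyl ring with a trifluoromethyl group in the meta position. The second molecule is dimethylcyanamide: C7 carries a dimethylamino group and is triply bonded to N6, which has no substituent. The new bonds pair each end of the ylide with one atom of the cyano group, carbon with carbon at C8 and C7, carbon with nitrogen at C1 and N6. The product contains a new five-membered ring with two nitrogen atoms and no formal charges. Its atoms run C7, N6, C1, N4, C8: C7 now bears the dimethylamino group and a double bond to N6, C8 bears the aryl group and a double bond to N4, and C1 stands as a methylene group between the two ring nitrogens. The geometries come from B3LYP-D3(BJ)/def2-SVP; the barriers, electronic energies in the gas phase, count from the separated molecules. This step's barrier reads 12.7 kcal/mol at B3LYP/def2-SVP and 4.6 kcal/mol at B3LYP-D3(BJ)/def2-SVP, a move by -8.1 kcal/mol. The moves of 34 steps computed alike in its class have the median -6.2 kcal/mol; eight of ten moves range from -8.2 kcal/mol to -5.1 kcal/mol: this step lies inside that span. The barrier at B3LYP-D3(BJ)/def2-SVP of a next step computed alike is estimated by its barrier at B3LYP/def2-SVP with the class's median added, give or take 2.0 kcal/mol: it held in eight of ten or more of these steps. 8.1 kcal/mol is this step's miss with nothing added, 1.9 kcal/mol its miss with the median added (12.7 kcal/mol gives 6.5 kcal/mol, against 4.6 kcal/mol at B3LYP-D3(BJ)/def2-SVP); the second is within the allowance. This step is itself among the 34 steps counted.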